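`COc1ccc([C:7](=[O:2])/[CH:5]=[C:9](/C(F)(F)F)[O:8][SiH3:4])cc1`

The bond to be made is O2-Si4 and the bond to be broken is O8-Si4, in the reaction `COc1ccc([C:7](=[O:2])/[CH:5]=[C:9](/C(F)(F)F)[O:8][SiH3:4])cc1>>COc1ccc(/[C:7]([O:2][SiH3:4])=[CH:5]/[C:9](C(F)(F)F)=[O:8])cc1`.

As drawn, from left to right, this step is a 1,5-shift of a silyl group between the two oxygens of a silyl enol ether of a 1,3-dicarbonyl compound.

What is the reactant? The molecule `COc1ccc([C:7](=[O:2])/[CH:5]=[C:9](\[O:8][SiH3:4])C(F)(F)F)cc1` has a chain of three carbons, C7, C5 and C9, with an oxygen on each end carbon. C7 carries O2 as a carbonyl oxygen, bonded to nothing else, and it also bears a benzene ring with a methoxy group para to C7. C5 carries one hydrogen and is double-bonded to C9. C9 bears a trifluoromethyl group and a single bond to O8. O8 holds the silyl group, whose silicon, Si4, bears three hydrogens.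

What lies between the two oxygens? The path from O8 to O2 runs through C9, C5 and C7. In the reactant Si4 is bonded to O8 alone.

Which other bonds change? With Si4 on it, O2 has two single bonds, so O2-C7 drops to a single bond. C7 keeps its ring and its bond to C5, and C7-C5 rises to a double bond. C5-C9 drops to a single bond. O8 has lost Si4, and C9-O8 rises to a double bond.

What is new in the product? In `COc1ccc(/[C:7](=[CH:5]/[C:9](=[O:8])C(F)(F)F)[O:2][SiH3:4])cc1` the silyl group stands on O2, and C7, with its benzene ring, is now the enol ether carbon. C9, with its trifluoromethyl group, is now a ketone carbon, and C5 still bears its one hydrogen.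

Both barriers count from the reactant at its lowest located minimum, at B3LYP-D3(BJ)/def2-SVP, with geometries and harmonic frequencies of that level, as an ideal gas at 298.15 K and 1 atm; in this class one molecule passes through the saddle point.

The Gibbs free energy of activation is the electronic barrier plus the changes in zero-point energy and thermal enthalpy, plus the entropy term, which is minus the temperature times the change in entropy.

This reaction's barrier: 5.6 kcal/mol in electronic energy, 6.7 kcal/mol in free energy; the correction is +1.1 kcal/mol.

The entropy term alone comes to +1.8 kcal/mol: a single molecule keeps its translation and nearly all its rotation on the way to the saddle point.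

106 reactions counted for the class: a median correction of +1.2 kcal/mol, four in five between +0.4 kcal/mol and +2.2 kcal/mol; here it lies inside that range.

Among these reactions a correction of +1.2 kcal/mol brought the electronic barrier to the one in free energy, within a margin of 1.0 kcal/mol, in at least four cases in five.

Here: 6.8 kcal/mol by the sum, 6.7 kcal/mol by the calculation: 0.1 kcal/mol apart, inside the margin.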